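`Fc1ccccc1[C@H:8]1[CH2:5][C@H:3]2[CH:4]=[CH:10][C@@H:7]1[CH:2]=[CH:11]2`

The bonds to watch are C3-C5 and C7-C8, in the reaction as drawn: `Fc1ccccc1[C@H:8]1[CH2:5][C@H:3]2[CH:4]=[CH:10][C@@H:7]1[CH:2]=[CH:11]2>>Fc1ccccc1[CH:8]=[CH2:5].[cH:3]1[cH:4][cH:10][cH:7][cH:2][cH:11]1`. The step drawn here, read from left to right, is a retro-Diels-Alder loss of an alkene from a bicyclooctadiene to an arene. The starting material is a bicyclic compound with one aryl substituent. C3 and C7 are its two bridgeheads, each carrying one hydrogen, and three bridges span them: a saturated one running through C5 and C8, and two unsaturated ones holding the double bonds C4-C10 and C2-C11. C8 carries one hydrogen and a phenyl ring with fluorine ortho to the point of attachment. C5 is a plain methylene with two hydrogens. C3-C5 breaks at the methylene end of the saturated bridge, and C7-C8 breaks at its aryl-bearing end. No bond forms between atoms that were apart in the reactant. The two cuts release the saturated bridge as one molecule, ortho-fluorostyrene, in which C8-C5 rises to a double bond, with C8 as the vinyl carbon attached to the ring and C5 as the methylene end. The other product is benzene, a six-membered ring of carbons with one hydrogen on each. Its ring runs through C3, C4, C10, C7, C2 and C11. C3-C4, C3-C11, C10-C7 and C7-C2, drawn single in the reactant, gain double-bond character, and C4-C10 and C2-C11, drawn double in the reactant, become ring bonds of benzene as well. C3, C7 and C8 are stereocentres as drawn in the reactant; neither product has a stereocentre. A single level serves throughout, B3LYP-D3(BJ)/def2-SVP in the gas phase, for geometries and harmonic frequencies too; throughout this class one molecule becomes two; both reaction energies are taken between the separate, relaxed molecules of the two sides, the reactant side's energy being taken off the product side's. The electronic reaction energy of this step, -8.1 kcal/mol, becomes -11.7 kcal/mol with zero-point energy: the correction amounts to -3.6 kcal/mol. Zero-point energy is what vibrations hold even at absolute zero; where one molecule splits, some of its vibrations turn into translation and rotation of the two parts, which takes from the product side's zero-point energy. For the 8,144 computed steps of whatever class in which one molecule becomes two, the largest with 24 non-hydrogen atoms, the middle one of the corrections is -3.8 kcal/mol; four in five stay between -5.0 kcal/mol and -2.4 kcal/mol; without a class to go by, the estimate is the electronic reaction energy less 3.8 kcal/mol, give or take 1.4 kcal/mol. Set apart as this class, 149 counted steps show a median correction of -4.4 kcal/mol, with -4.9 kcal/mol to -3.6 kcal/mol for four in five; this step's own correction lies at the upper end of that range. The reaction energy with zero-point energy of a further step of this class is estimated by its electronic reaction energy less 4.4 kcal/mol, the margin being 0.8 kcal/mol (how far that range reaches from its median); the two margins come from how far the corrections scatter; the error of the level itself is in neither. Worked on this step, the rule by the count of molecules gives -11.9 kcal/mol; computed: -11.7 kcal/mol; 0.2 kcal/mol apart, inside the count's margin of 1.4 kcal/mol. The class's rule, worked likewise: -8.1 kcal/mol less 4.4 kcal/mol gives -12.5 kcal/mol, 0.8 kcal/mol from the computed -11.7 kcal/mol, inside the class's margin of 0.8 kcal/mol; here the coarser rule comes nearer.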